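`Br[c:7]1[n:10][n:1][cH:5][n:8][n:9]1.[CH:2]#[CH:3]`

The bonds to be made, C7-C2 and C5-C3, and those that change within the ring are read from the drawn reaction: `Br[c:7]1[n:10][n:1][cH:5][n:8][n:9]1.[CH:2]#[CH:3]>>Br[C@@:7]12[N:10]=[N:1][C@@H:5]([N:8]=[N:9]1)[CH:3]=[CH:2]2`. The step drawn here, read from left to right, is a Diels-Alder reaction of an azine with an alkyne. On the left stand two molecules. One is a six-membered ring of two carbons and four nitrogens, in the sequence C7, N10, N1, C5, N8, N9, with C7 and C5 opposite each other. The other is ethyne, whose C2 and C3 share a triple bond and carry one hydrogen each. C7 bears bromine and C5 bears hydrogen. On the right stands one bicyclic molecule, with C7 and C5 as its bridgeheads, joined by three bridges of two atoms each. C7-C2 and C5-C3 are the new bonds. C2-C3 is a double bond on this side. Each of C7-N9, C7-N10, N8-C5 and N1-C5 drops to a single bond. Each of N9-N8 and N10-N1 rises to a double bond. All energies are electronic energies in the gas phase; each reaction energy is taken between the separate, relaxed molecules of the two sides; one set of geometries, optimised at B3LYP-D3(BJ)/def2-SVP, serves both levels. At M06-2X/def2-TZVP this step's reaction energy is -39.2 kcal/mol; at ωB97M-V/def2-TZVP it is -41.5 kcal/mol; the shift is -2.3 kcal/mol. Over 182 counted steps of this class, the median shift is -3.1 kcal/mol, with eight of ten between -4.0 kcal/mol and -2.2 kcal/mol; this step is among those counted and lies inside that span. For a further step in this class, take 3.1 kcal/mol off its reaction energy at M06-2X/def2-TZVP to estimate the one at ωB97M-V/def2-TZVP; 0.9 kcal/mol is the margin, as far as that span reaches from the median; what the margin covers is the shift's spread among the counted steps, not the error of either level. For this step the rule yields -39.2 kcal/mol less 3.1 kcal/mol, that is -42.3 kcal/mol, against -41.5 kcal/mol at ωB97M-V/def2-TZVP, a gap of 0.8 kcal/mol, inside the margin; the rule aside, 2.3 kcal/mol separates the value at M06-2X/def2-TZVP from the value at ωB97M-V/def2-TZVP.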